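`Fc1ccc([C:9]([S:7][CH2:5][CH:1]=[CH2:2])=[CH2:3])cc1`

Two bonds carry this step: C3-C2 forms, and S7-C5 breaks. The starting material is `Fc1ccc([C:9]([S:7][CH2:5][CH:1]=[CH2:2])=[CH2:3])cc1`, an allyl group hung on sulfur, with the sulfur sitting on a carbon that also bears a methylene end and the fluorophenyl ring. Follow the chain round: C3, C9, S7, C5, C1, C2. The two ends of that chain are the atoms that join up. As this happens, the C3-C9 double bond drops to a single bond and C9-S7 rises to a double bond. On the allyl side, C1-C2 drops to a single bond and C5-C1 rises to a double bond. What comes out is `Fc1ccc([C:9](=[S:7])[CH2:3][CH2:2][CH:1]=[CH2:5])cc1`, with a carbon-sulfur double bond next to the ring and a butenyl chain on the other side.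

At the saddle point the reacting atoms form a ring of six atoms, in a chair shape. That saddle point and the minima on both sides of it were optimised at B3LYP-D3(BJ)/def2-SVP; every other level named below is a single point on those geometries.

A barrier quoted for a rearrangement like this always belongs to some level. How far does the number differ when the level is changed? Which of the other levels shifts it, and by how much?

The convention comes before any number: barriers are counted from the reactant at its lowest located minimum; unless something else is named they are given in electronic energy, in the gas phase, at B3LYP-D3(BJ)/def2-SVP.

Take the shifts level by level. With the dispersion term left out and the other basis set, in electronic energy in the gas phase, the change from B3LYP-D3(BJ)/def2-SVP to B3LYP/6-31G(d)//B3LYP-D3(BJ)/def2-SVP moves the barrier, counted from the reactant at its lowest located minimum, by 0.3 kcal/mol, which counts as about the same. With the dispersion term kept, in electronic energy in the gas phase, the change from B3LYP-D3(BJ)/def2-SVP to B3LYP-D3(BJ)/6-31G(d)//B3LYP-D3(BJ)/def2-SVP moves the barrier, counted from the reactant at its lowest located minimum, by 0.6 kcal/mol, which counts as about the same. For the remaining level, in electronic energy in the gas phase, the change from B3LYP-D3(BJ)/def2-SVP to M06-2X/6-31G(d)//B3LYP-D3(BJ)/def2-SVP raises the barrier, counted from the reactant at its lowest located minimum, by 2.7 kcal/mol.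

Now the barriers themselves, in the same order: the barrier in electronic energy above the reactant at its lowest located minimum in the gas phase, always with the saddle point and the minima on both sides as optimised at B3LYP-D3(BJ)/def2-SVP, comes to 19.0 kcal/mol at B3LYP-D3(BJ)/def2-SVP, 19.3 kcal/mol at B3LYP/6-31G(d), 18.4 kcal/mol at B3LYP-D3(BJ)/6-31G(d) and 21.7 kcal/mol at M06-2X/6-31G(d).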